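Let me read the drawings before anything else. The 2-fluorophenyl member is `Fc1ccccc1[C:2](=[O:8])[SiH3:3]>>Fc1ccccc1[C:2][O:8][SiH3:3]`. The oxazol-2-yl member is `c1coc([C:2](=[O:8])[SiH3:3])n1>>c1coc([C:2][O:8][SiH3:3])n1`. I see the same three reacting atoms in both: C2, O8 and Si3. C2 bears O8, the silyl group through Si3, and a ring. Si3 moves from C2 to O8. So Si3-O8 forms and Si3-C2 breaks. C2-O8 drops to a single bond.

One thing differs: the group on C2. In one member it is a benzene ring with fluorine beside the point of attachment. In the other it is an oxazole ring, bound through the carbon between its ring oxygen and ring nitrogen. Either way the change sits directly on C2, an atom that loses a bond. The ring is bonded to neither O8 nor Si3.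

What would one expect from the structures alone? The forecaster pictured C2 turning carbene-like in the transition state. It reasoned that the oxazole ring would pull density out of that centre and would stabilise it. It thought the ring nitrogen could also lend the migrating silicon some coordination. The fluorophenyl ring was thought to be a weak acceptor with poor conjugation and no coordination to offer. The forecaster concluded that the oxazol-2-yl member should have the lower barrier, and it guessed how wide the gap would be.

From here on, barriers are counted from the reactant at its lowest located minimum; unless something else is named they are given in electronic energy, in the gas phase, at ωB97M-V/def2-TZVP//B3LYP-D3(BJ)/def2-SVP. For the order of the two computed barriers, the blind forecast that the oxazol-2-yl member would have the lower barrier does not hold: the barrier in electronic energy above the reactant at its lowest located minimum at ωB97M-V/def2-TZVP//B3LYP-D3(BJ)/def2-SVP in the gas phase for the 2-fluorophenyl member, 29.6 kcal/mol, is lower than that for the oxazol-2-yl member, 33.5 kcal/mol. The blind forecast of 3.0 kcal/mol for the gap by which the oxazol-2-yl member would lie below the other, both barriers taken in electronic energy above the reactant at its lowest located minimum at ωB97M-V/def2-TZVP//B3LYP-D3(BJ)/def2-SVP in the gas phase, came out 6.9 kcal/mol too large. In the calculation, the barrier in electronic energy above the reactant at its lowest located minimum at ωB97M-V/def2-TZVP//B3LYP-D3(BJ)/def2-SVP in the gas phase of the 2-fluorophenyl member lies 3.9 kcal/mol below that of the oxazol-2-yl member. For comparison, the barrier in electronic energy above the reactant at its lowest located minimum at B3LYP-D3(BJ)/def2-SVP in the gas phase for the oxazol-2-yl member, 39.4 kcal/mol, is higher than that for the 2-fluorophenyl member, 36.6 kcal/mol.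

I turn to the saddle points now. The bond orders are of Wiberg's kind, in the IAO basis and the charges are IAO charges, at B3LYP-D3(BJ)/def2-SVP. The varied ring stands on C2, and C2 holds the bond that breaks. My next question is how far Si3-C2 and Si3-O8 have come. Taking the two as a pair, the mean share of their change in bond order that the two forming and breaking bonds have made at the transition state of the 2-fluorophenyl member, 62%, is larger than that at the transition state of the oxazol-2-yl member, 49%. I place each member on its path: the transition state of the 2-fluorophenyl member is late, and the transition state of the oxazol-2-yl member is central.

Now the atom that receives the silicon. At O8, the charge on O8 at the transition state of the 2-fluorophenyl member, -0.48 e, is more negative than that at the transition state of the oxazol-2-yl member, -0.44 e. The other reacting atoms come next, with the evenness of the bond changes. Here the two members are about the same in the charge on Si3, the charge on C2 and the synchronicity, all at the transition state.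

I go on to where the step ends. For the products, the reaction energy in electronic energy between the separate, relaxed molecules of the two sides at ωB97M-V/def2-TZVP//B3LYP-D3(BJ)/def2-SVP in the gas phase for the oxazol-2-yl member, 28.7 kcal/mol, and that for the 2-fluorophenyl member, 27.9 kcal/mol, are about the same.

Does the share of bond change made at the transition state go along with the barrier here?

In this pair the lower barrier in electronic energy above the reactant at its lowest located minimum at ωB97M-V/def2-TZVP//B3LYP-D3(BJ)/def2-SVP in the gas phase goes with the larger mean share of their change in bond order that the two forming and breaking bonds have made at the transition state.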